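`Fc1cccc([C:5]#[N+:4][O-:2])c1.CC(=O)[C:7]#[CH:9]`

Take the ring of five atoms in which the bonds change, C5, N4, O2, C7 and C9, and take nothing about it on trust except the drawing: `Fc1cccc([C:5]#[N+:4][O-:2])c1.CC(=O)[C:7]#[CH:9]>>CC(=O)[c:7]1[o:2][n:4][c:5](-c2cccc(F)c2)[cH:9]1`.

As drawn, from left to right, this step is a 1,3-dipolar cycloaddition of a nitrile oxide to an alkyne.

What can the drawing alone tell us? In the first partner, C5 carries the fluorophenyl group and is joined to N4 by a triple bond, and N4 is joined to O2. N4 bears the positive formal charge and O2 the negative one. In the second partner, C7 carries the acetyl group, C9 carries a hydrogen, and C7 and C9 are joined by a triple bond. Two bonds form, C5-C9 and O2-C7, so a ring closes. Walk round that ring as drawn and the order of the atoms is C5, N4, O2, C7, C9. The fluorophenyl group stays on C5 and the acetyl group stays on C7, both outside the ring. That much is connectivity and formal charge. Every distance and every energy has to come from the calculation, and its terms need fixing.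

Here energies are given in electronic energy at B3LYP-D3(BJ)/def2-SVP in the gas phase and a barrier is counted from the complex of the two partners, unless something else is named. The charges are IAO charges and the bond orders are of Wiberg's kind, in the IAO basis.

Start with the two gaps that have to close, C5 to C9 and O2 to C7: how wide are they near the start of the stretch in which the bonds change? The point at 2% of the stretch of the path in which the bonds change has an electronic energy at B3LYP-D3(BJ)/def2-SVP in the gas phase of 12.8 kcal/mol above the complex of the two partners, with 2.46 Å for C5-C9 (bond order 0.09), 2.62 Å for O2-C7 (0.05).

Where does the transition state lie? The transition state comes at 23% of the stretch of the path in which the bonds change.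

A place on the stretch is one thing, but how much of the change in C5-C9 and O2-C7 has been made by then? The two forming bonds have made 19% of their change in bond order at the transition state, on average: by that measure (under 40% early, over 60% late) it is early; where it lies on the way, in per cent of the stretch, is another measure.

How high does the transition state stand, and what does a second method give? The calculation gives a 16.7 kcal/mol barrier above the complex of the two partners, in electronic energy at B3LYP-D3(BJ)/def2-SVP in the gas phase. Beside it the calculation places an 18.9 kcal/mol barrier above the complex of the two partners, in electronic energy at ωB97M-V/def2-TZVP//B3LYP-D3(BJ)/def2-SVP in the gas phase.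

Now the point a sceptic presses hardest: do C5-C9 and O2-C7 change together, or one after the other? Along the path O2-C7 lags behind C5-C9.

Where exactly, bond by bond? C5-C9 is half changed at 40% of the stretch of the path in which the bonds change, and O2-C7 is half changed at 61% of that stretch.

The path runs in one stage.

One check remains, on the far side of the transition state: how long are C5-C9 and O2-C7 once both have passed those marks? The point at 74% of the stretch of the path in which the bonds change has an electronic energy at B3LYP-D3(BJ)/def2-SVP in the gas phase of 23.7 kcal/mol below the complex of the two partners, with 1.53 Å for C5-C9 (bond order 1.05), 1.88 Å for O2-C7 (0.71).

Even so, at 74% of that stretch the path is not yet at its end: the energy there lies 52.3 kcal/mol above the minimum at the product end of the path. The calculation finds a -76.0 kcal/mol reaction energy between the minima at the two ends of the path, in electronic energy at B3LYP-D3(BJ)/def2-SVP in the gas phase.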